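How high a barrier does a tert-butyl radical face in bonding to the methylene carbon of this ring ketone? The step as drawn: `C1(C)([C@H]2CC[C@H](C)[C@@]3(C1)[C@H]2CC(=O)[C:4]3=[CH2:8])C.C[C:1](C)C>>C[C@@H]1[C@]23[C@H]([C@@H](C(C)(C)C2)CC1)CC([C:4]3[CH2:8][C:1](C)(C)C)=O`. The drawing shows an addition of a carbon radical to the unsubstituted end of an alkene that bears a carbonyl group.

Look at the two reacting carbons. C1 is the radical carbon of the tert-butyl radical, and it carries three methyl groups. C8 is the methylene carbon of the substrate, with two hydrogens and a double bond to C4. C4 has two other neighbours: the carbonyl carbon of the ketone and a ring carbon that bears no hydrogen. One bond forms, C8-C1, and none breaks as drawn. C8-C4 turns into a single bond, and the product carries its unpaired electron on C4, beside the carbonyl carbon.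

That leaves the questions a synthetic chemist wants answered. How close do C1 and C8 sit at the transition state? How much has C8-C4 changed there? What does the step cost, and where does it finish?

The transition state has a C8-C1 length of 2.38 Å in the transition state and C8-C4 measuring 1.35 Å in the transition structure. For comparison, the reactant side has C8-C4 of length 1.33 Å at the start of the path. The product has C8-C1 of length 1.55 Å at the path's end and C8-C4 measuring 1.49 Å in the path's last minimum.

On to the cost. On the energy side, barriers start from the two partners' complex, in gas-phase free energy (298 K and 1 atm, Grimme's treatment of low modes). Energies and coordinates are those of OrbMol v2, a neural network potential. For this addition the calculation yields a barrier of 3.5 kcal/mol. Across the whole step there is a reaction energy that comes to -24.6 kcal/mol between the path's two minima. One arrangement and conformer of the partners was followed, and a lower one is not ruled out. The potential was trained to match ωB97M-V with def2-TZVPD.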